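Here is the reaction as drawn; read it from the left: `COc1cccc([C@@:3]2(C)[CH:1]=[CH:8][O:2]2)c1>>COc1cccc(/[C:3](C)=[CH:1]/[CH:8]=[O:2])c1`. What sits on the reacting atoms? Start with C3, the one saturated carbon among them. It carries a methyl group and an aryl ring, and that ring is a benzene ring with a methoxy group meta to the point of attachment. The methoxy group stands on the benzene ring and touches no reacting atom. The two remaining bonds of C3 go to C1 and to O2. Its four neighbours all differ, and the structure on the left gives C3 a defined configuration. And the other reacting atoms? C1 and C8 each carry one hydrogen. O2 carries no group at all: its two bonds go to C3 and C8. Both groups of the molecule, then, stand on C3, right next to O2 and C1.

How big is the ring in the reactant? It has four atoms, three carbons and one oxygen, and one double bond. Walk around it: C3, C1, C8, O2 and back to C3, with the double bond between C1 and C8.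

The step drawn here, read from left to right, is a four-electron ring opening of a 2H-oxete.

Now, what happens to these bonds as you go from left to right? One bond breaks: O2-C3, the single bond between the oxygen and the carbon with the two groups. No bond is drawn as newly formed between atoms that were apart. Three bonds change their order instead. O2-C8 rises to a double bond, and this gives the aldehyde group of the product. C1-C3 rises to a double bond. C8-C1 drops to a single bond.

What do you have on the right, then? An open chain. C3 stands at one end of a carbon-carbon double bond and still bears its methyl group and its aryl ring. C1 keeps its hydrogen, and C8 keeps its hydrogen as the carbon of the aldehyde group. On the right, C3 has three neighbours. The bonds to the methyl group, the aryl ring and the hydrogens stay as drawn on both sides.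

Energies are electronic, at B3LYP-D3(BJ)/def2-SVP in the gas phase, counted from the minimum at the reactant end of the path; how far a bond has come means the share made of its change in Wiberg bond order between the path's two ends. The barrier comes to 19.6 kcal/mol, the reaction energy to -29.8 kcal/mol. The saddle point in numbers: O2-C3 2.07 Å (bond order 0.42). At the saddle point the breaking bond has come 57% of its way; its class, 209 steps computed alike, has a median of 48%, with eight of ten from 45% to 57%: this step lies at the upper edge of that span, within a point of its end. Up to a reaction energy of -27.6 kcal/mol, their median, these steps make up the more downhill half, with saddle points at a median of 48%; the other half at 50%: 2 points apart, the more downhill half the less far along, but step by step the tie is weak (a correlation of +0.23 between reaction energy and progress; under +0.50): in this class the two halves do not part clearly; this step is of the more downhill half. Beside two other classes computed alike, from the most downhill on, each with its median reaction energy and the median of how far the bonds have come at its saddle points: 67 steps of the kind a diimide reduction of an alkyne: -89.5 kcal/mol, 15%; this step's own class, 209 steps: -27.6 kcal/mol, 48%; 90 steps of the kind a retro-Diels-Alder loss of an alkyne from a 7-oxanorbornadiene to a furan: +11.2 kcal/mol, 60%. Eight of ten or more of the steps of this step's class keep within 9 points of its median; allow for as much on a next step of the class.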